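Three bonds have to be made or broken in `CC(C)(C)[C@H:5]([O:7][C:1](C)=[O:6])[CH2:3][N+](=O)[O-]>>C[C:1]([OH:6])=[O:7].CC(C)(C)/[CH:5]=[CH:3]/[N+](=O)[O-]`: H3-O6 forms, while H3-C3 and C5-O7 break. The step drawn here, read from left to right, is an ester pyrolysis (syn elimination of an acid from a carboxylic or carbonic ester).

Read the reactant `CC(C)(C)[C@H:5]([O:7][C:1](C)=[O:6])[CH2:3][N+](=O)[O-]` atom by atom. C5 carries a hydrogen, the tert-butyl group, the oxygen O7 and the carbon C3. O7 joins C5 to the carbonyl carbon C1, and C1 carries a methyl group and the doubly bonded O6. C3 is a methylene carbon that bears the nitro group, H3 and a second hydrogen. The nitro group has a positive formal charge on nitrogen and a negative one on an oxygen, and both charges are drawn again in the alkene.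

The products show what else has to change. O7-C1 rises to a double bond and C1-O6 drops to a single bond, and the acid `C[C:1](=[O:7])[OH:6]` holds the former H3 on O6. C3-C5 rises to a double bond, and the nitroalkene `CC(C)(C)/[CH:5]=[CH:3]/[N+](=O)[O-]` has the tert-butyl group on C5 and the nitro group on C3. The second hydrogen on C3 and the hydrogen on C5 stay in place: each carbon of the new double bond carries one hydrogen in the drawing. C5 is a stereocentre in the reactant and is none in the alkene. At the transition state the reacting atoms form a ring of six atoms: H3, O6, C1, O7, C5 and C3.

Now the path itself. Here the level is B3LYP-D3(BJ)/def2-SVP in the gas phase, energies are told in electronic energy and a barrier is measured from the minimum at the reactant end of the path, save where something else is named. The bond orders are of Wiberg's kind, in the IAO basis. The path runs in one stage. The atoms to watch are H3 on C3, O6 on C1, and the pair C5 and O7: the point at 1% of the stretch of the path in which the bonds change has an electronic energy at B3LYP-D3(BJ)/def2-SVP in the gas phase of 7.1 kcal/mol above the minimum at the reactant end of the path, with 1.82 Å for H3-O6 (bond order 0.05), 1.10 Å for H3-C3 (0.86), 1.49 Å for C5-O7 (0.88).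

Where does the transition state lie? The transition state lies at 37% of the stretch of the path in which the bonds change.

How high does it stand above the reactant end? The calculation arrives at a barrier that comes to 33.8 kcal/mol above the minimum at the reactant end of the path, in electronic energy at B3LYP-D3(BJ)/def2-SVP in the gas phase. Beside it stands a barrier that comes to 37.1 kcal/mol above the minimum at the reactant end of the path, in electronic energy at ωB97M-V/def2-TZVP//B3LYP-D3(BJ)/def2-SVP in the gas phase.

How far have H3-O6, H3-C3 and C5-O7 come at the transition state? Early or late is judged here by the bond orders: on average the three forming and breaking bonds have come 58% of their way at the transition state (early under 40%, late over 60%), which makes it central; the place on the way, in per cent of the stretch, is a second measure.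

Then H3-O6, H3-C3 and C5-O7 once more: the point at 97% of the stretch of the path in which the bonds change has an electronic energy at B3LYP-D3(BJ)/def2-SVP in the gas phase of 17.0 kcal/mol above the minimum at the reactant end of the path, with 0.98 Å for H3-O6 (bond order 0.79), 2.06 Å for H3-C3 (0.04), 2.32 Å for C5-O7 (0.07).

The path goes on beyond the point at 97% of that stretch: the energy there is still 10.4 kcal/mol above the minimum at the product end of the path. The step has a reaction energy that comes to 6.6 kcal/mol between the minima at the two ends of the path, in electronic energy at B3LYP-D3(BJ)/def2-SVP in the gas phase.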